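`c1ccc([C:5]2=[C:6](c3ccncc3)[C:8](=[O:2])[C:7](=[O:9])[O:3]2)cc1`

The bonds to settle here are O3-C7 and C7-C8, both broken, in this reaction: `c1ccc([C:5]2=[C:6](c3ccncc3)[C:8](=[O:2])[C:7](=[O:9])[O:3]2)cc1>>[O+:9]#[C-:7].c1ccc([C:5](=[O:3])[C:6](c2ccncc2)=[C:8]=[O:2])cc1`. The step drawn here, read from left to right, is a loss of carbon monoxide from a furan-2,3-dione to an alpha-oxoketene.

Reading the reactant off the drawing: a five-membered ring made of O3, C5, C6, C8 and C7, with O3 as its one oxygen. C7 is a carbonyl carbon, double-bonded to O9 and singly bonded to the ring oxygen O3 and to C8, so O3-C7 is the acyl-oxygen bond of a ring ester. C8 is the neighbouring ketone carbon, double-bonded to O2 and singly bonded to C6 as well as C7. C5 and C6 share the ring's carbon-carbon double bond. C5 carries a phenyl group and O3; C6 carries a pyridine ring, attached through the carbon para to the pyridine nitrogen. Neither of these two aryl groups has a bond on the list of changes; the reacting atoms are the five ring atoms plus O2 and O9.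

Both bonds that break end on C7, so C7 leaves with O9 as a separate two-atom molecule. No bond forms between atoms that were apart; the remaining changes are changes of bond order. C7-O9 rises to a triple bond in the carbon monoxide. O3-C5 rises to a double bond, C6-C5 drops to a single bond, and C8-C6 rises to a double bond. C8-O2 is drawn double on both sides. The other product is open-chain at these atoms: C5 is now a ketone carbon bearing the phenyl group, and C6 bears that ketone carbon, the pyridine ring and the ketene carbon C8, which has C6 and O2 as its two neighbours.

Barriers from the reactant at its lowest located minimum, in electronic energy, in the gas phase, on geometries optimised at B3LYP-D3(BJ)/def2-SVP. This step's barrier reads 32.6 kcal/mol at M06-2X/def2-TZVP and 31.1 kcal/mol at ωB97M-V/def2-TZVP, a move by -1.5 kcal/mol. Eight of ten of the 219 steps of its class computed alike show a move between -1.5 kcal/mol and -0.4 kcal/mol, with a median of -1.0 kcal/mol: this step lies at the lower edge of that span. A next step of this class computed alike: its barrier at M06-2X/def2-TZVP plus the class's median, give or take 0.6 kcal/mol, is what to expect at ωB97M-V/def2-TZVP: it held in eight of ten or more of these steps. On this step itself 32.6 kcal/mol with the median added gives 31.6 kcal/mol, 0.5 kcal/mol from the 31.1 kcal/mol at ωB97M-V/def2-TZVP: within that allowance.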